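`O=[N+]([O-])c1cccc(-c2cc[c:3](-[c:9]3[n:2][o:1][c:7](=O)[o:5]3)cn2)c1`

Notes on this one, reading the drawing: C9 bears a pyridine ring, attached at C3, and C9 sits in a five-membered ring between N2 and O5, double-bonded to N2. The ring runs on from N2 through O1 to C7, and from C7 through O5 back to C9. C7 is a carbonyl carbon with its own exocyclic oxygen, and O1 and O5 are its ring neighbours. The step as drawn: `O=[N+]([O-])c1cccc(-c2cc[c:3](-[c:9]3[n:2][o:1][c:7](=O)[o:5]3)cn2)c1>>O=[C:7]=[O:1].O=[N+]([O-])c1cccc(-c2cc[c:3]([N:2]=[C:9]=[O:5])cn2)c1`. Around C3, both pyridine neighbours are ring carbons with hydrogen, and one of them is next to the pyridine nitrogen. Para to C3, the other carbon next to that nitrogen bears a nitrophenyl ring, with the nitro group meta to the link.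

Now the changes at those atoms. C3-C9 breaks and C3-N2 forms, moving the pyridine carbon from C9 onto N2. N2-O1 breaks and C7-O5 breaks, which opens the five-membered ring and releases C7 with O1 and the carbonyl oxygen as carbon dioxide, where O1-C7 rises to a double bond. C9-O5 rises to a double bond, and the other product has a new isocyanate group on C3, with N2 double-bonded to C9.

50 reactions that we have computed ourselves make up a card (the numbers of one class's reactions, counted together) of this reaction's class: each is, as drawn, a loss of carbon dioxide from a dioxazolone to an isocyanate (the Lossen type); without exception they start from a 1,4,2-dioxazol-5-one whose position 3 bears a pyridin-3-yl ring with a group at its own position 6. At ωB97M-V/def2-TZVP//B3LYP-D3(BJ)/def2-SVP in the gas phase, all energies are electronic; a barrier counts from the minimum at the reactant end of the path. The card's median barrier is 44.5 kcal/mol, and eight of ten of its barriers lie between 44.1 kcal/mol and 45.0 kcal/mol. On its own members, one left out at a time, the card's estimate errs by 0.3 kcal/mol on the mean and stays within two kcal/mol for 100% of them. The estimate for this reaction is 44.5 kcal/mol: the median of the members beside it. Computed, this reaction's barrier comes to 44.5 kcal/mol. That lies inside the span of the card's middle eight tenths. The estimate came out exactly right, to the tenth; the card's mean error is 0.3 kcal/mol. At the saddle point, for C3-N2 eight of ten of the card's reactions have 2.13 Å to 2.16 Å, the card estimates 2.15 Å, and the calculation gives 2.15 Å; for C3-C9 eight of ten of the card's reactions have 1.52 Å to 1.53 Å, the card estimates 1.52 Å, and the calculation gives 1.52 Å; for N2-O1 eight of ten of the card's reactions have 1.91 Å to 1.95 Å, the card estimates 1.93 Å, and the calculation gives 1.92 Å; for C7-O5 eight of ten of the card's reactions have 2.06 Å to 2.20 Å, the card estimates 2.13 Å, and the calculation gives 2.16 Å.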